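`CC(=O)[N-:4]/[N+:8](C)=[N:3]/C(F)F.C[C:6]#[CH:7]>>CC(=O)[N:4]1[N:8](C)[N:3](C(F)F)[C:6](C)=[CH:7]1`

`CC(=O)[N-:4]/[N+:8](C)=[N:3]/C(F)(F)F.C[C:6]#[CH:7]>>CC(=O)[N:4]1[N:8](C)[N:3](C(F)(F)F)[C:6](C)=[CH:7]1`

Read from left to right, both reactions drawn here are of one class: each is a 1,3-dipolar cycloaddition of an azimine to an alkyne.

The single change between the two structures stands on N3: the difluoromethyl member carries a difluoromethyl group on this nitrogen, and the trifluoromethyl member carries a trifluoromethyl group. N3 is itself a reacting atom, so the changed group sits directly on an atom that takes on a new bond. Everything else is the same in both members. The azimine is an open chain of three nitrogen atoms, N4, N8 and N3. N4 bears an acetyl group and a formal negative charge. The central N8 bears a methyl group and a formal positive charge, and it is doubly bonded to N3. The second molecule is propyne, in which C6 bears a methyl group and is triply bonded to the terminal carbon C7. Two bonds form: N3-C6 and N4-C7. No bond breaks in the drawing. N3-N8 drops to a single bond, and C6-C7 is a double bond in the product. Each product is a neutral ring of five atoms, three adjacent nitrogens and two carbons, which keeps the acetyl group on N4, the methyl group on N8 and the methyl group on C6, while C7 retains its hydrogen.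

No lower barrier is named where the two lie within 1.0 kcal/mol; both members' barriers are counted from the separated molecules; the geometries come from B3LYP-D3(BJ)/def2-SVP for both kinds of energy, the harmonic frequencies from the same level; the level and the medium stay the same throughout: B3LYP-D3(BJ)/def2-SVP, in the gas phase; for the free energies every molecule counts as an ideal gas at 1 atm and 298.15 K; two freely moving molecules have become one body at the saddle point, which trades translation and rotation for vibration, and the free energy counts this trade where the electronic energy does not.

In electronic energy the calculation gives 8.1 kcal/mol for the difluoromethyl member and 7.3 kcal/mol for the trifluoromethyl member; at 0.8 kcal/mol apart the two are too close to call.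

In free energy one finds a barrier of 21.9 kcal/mol for the difluoromethyl member and of 20.0 kcal/mol for the trifluoromethyl member; between the two lies a gap of 1.9 kcal/mol, the trifluoromethyl member being the lower.

The barriers move by +13.8 kcal/mol for the difluoromethyl member and by +12.7 kcal/mol for the trifluoromethyl member between electronic energy and free energy; taken as the trifluoromethyl member's barrier less the difluoromethyl member's, the gap is -0.8 kcal/mol in electronic energy and -1.9 kcal/mol in free energy, a move of 1.1 kcal/mol.

For the 532 pairs counted in this class, which 359 reactions make up, the same change of the kind of energy moves a barrier by 13.1 kcal/mol in the median and a pair's gap by 0.5 kcal/mol, sizes without sign; eight of ten gaps move by 1.0 kcal/mol or less; among the 355 pairs with a called gap in electronic energy the order is the same in free energy for 315, the other way round for 1 and too close to call for 39; this pair is one of those counted.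

With a further pair of the class in view, the gap in electronic energy stands for the gap in free energy, give or take 1.0 kcal/mol in eight cases of ten; a barrier by itself moves by 13.1 kcal/mol in the median, at least twice as far as a gap (0.5 kcal/mol); these numbers leave aside how near the harmonic treatment comes to the truth.

The gap of this pair moves by 1.1 kcal/mol, which lies beyond the 1.0 kcal/mol that covers eight cases of ten; the order of the two is too close to call in electronic energy and called in free energy, with the trifluoromethyl member the lower.

How often such an estimate holds was counted on some computed cases of the class; for further cases it may hold less often.

Outside that comparison, on the same geometries, the more reliable ωB97M-V/def2-TZVP gives electronic barriers of 15.1 kcal/mol for the difluoromethyl member and 14.0 kcal/mol for the trifluoromethyl member.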